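`COC(=O)C[N+:8](=[CH2:1])[O-:5].CO/[CH:7]=[CH:6]/C`

I start with the ring in which the bonds change. Five atoms make it up: C1, N8 and O5 from one partner, C6 and C7 from the other. The step as drawn is `COC(=O)C[N+:8](=[CH2:1])[O-:5].CO/[CH:7]=[CH:6]/C>>COC(=O)C[N:8]1[CH2:1][C@H:6](C)[C@@H:7](OC)[O:5]1`. As drawn, from left to right, this step is a 1,3-dipolar cycloaddition of a nitrone to an alkene.

I read the left side atom by atom. In the nitrone, N8 carries a positive formal charge and O5 a negative one. N8 is double-bonded to C1, a methylene end. N8 also holds a chain that ends in the ester group. In the other partner, C6 and C7 share a double bond. C6 bears the methyl group. C7 bears the methoxy group.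

Now the right side. C1 is joined to C6, and O5 is joined to C7. The drawn ring runs from C1 to C6, on to C7, on to O5, on to N8 and back to C1. Two bonds form: C1-C6 and O5-C7. C1-N8 drops to a single bond. C6-C7 drops to a single bond. N8 keeps its chain with the ester group. C6 keeps the methyl group, and C7 keeps the methoxy group. Both C6 and C7 are stereocentres as drawn. The transition state is exo, with the methyl group as the reference.

That is all I can read from the drawing. I fix two conventions and commit to them. By bond order is meant the Wiberg bond order in the IAO basis. Unless something else is named, an energy here is an electronic energy at B3LYP-D3(BJ)/def2-SVP in the gas phase and a barrier is counted from the complex of the two partners.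

For C1 and C6, and for O5 and C7, I go to the opening of the path. At 1% of the stretch of the path in which the bonds change, the electronic energy at B3LYP-D3(BJ)/def2-SVP in the gas phase is 4.1 kcal/mol above the complex of the two partners, with C1-C6 at 2.67 Å (bond order 0.07), O5-C7 at 2.60 Å (0.06).

Where does the transition state lie? The transition state comes at 40% of the stretch of the path in which the bonds change.

How high does it stand? The climb comes out as a barrier of 11.8 kcal/mol in electronic energy above the complex of the two partners at B3LYP-D3(BJ)/def2-SVP in the gas phase. Beside it stands a barrier of 15.2 kcal/mol in electronic energy above the complex of the two partners at ωB97M-V/def2-TZVP//B3LYP-D3(BJ)/def2-SVP in the gas phase.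

Is this transition state early or late? Early or late is judged here by the bond orders: on average the two forming bonds have come 34% of their way at the transition state (early under 40%, late over 60%), which makes it early; the place on the way, in per cent of the stretch, is a second measure. The path runs in one stage.

I go back to the same four atoms, C1, C6, O5 and C7, now at the transition state. At 40% of the stretch of the path in which the bonds change, the electronic energy at B3LYP-D3(BJ)/def2-SVP in the gas phase is 11.8 kcal/mol above the complex of the two partners, with C1-C6 at 2.13 Å (bond order 0.41), O5-C7 at 2.25 Å (0.27). The path goes on beyond the point at 40% of that stretch: the energy there is still 42.3 kcal/mol above the minimum at the product end of the path. The calculation gives a reaction energy of -30.5 kcal/mol in electronic energy between the minima at the two ends of the path at B3LYP-D3(BJ)/def2-SVP in the gas phase.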